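`Fc1ccc([C:2]#[N+:4][O-:5])cc1.CS[C:1]#[C:7]C`

The one position that varies in this series is C1 of the alkyne, and four groups are tried there: methylthio, methoxy, bromo and hydroxymethyl. The other reactant stays the same throughout: the nitrile oxide `[O-:5][N+:4]#[C:2]c1ccc(F)cc1`, with a para-fluorophenyl group on C2, a chain running from C2 through N4 to O5, a formal positive charge on N4 and a formal negative charge on O5. The reaction as drawn for the methylthio member is `Fc1ccc([C:2]#[N+:4][O-:5])cc1.CS[C:1]#[C:7]C>>CS[c:1]1[c:2](-c2ccc(F)cc2)[n:4][o:5][c:7]1C`. In all four members C2-C1 forms and O5-C7 forms, and these are the two new bonds. The reacting atoms C1, C2, N4, O5 and C7 make up a ring of five atoms at the transition state. In each product, the ring carries the aryl group on C2, the varied group on C1 and a methyl group on C7. C1-C7, a triple bond as drawn in the alkyne, ends up as a ring bond, and so does C2-N4, a triple bond as drawn in the nitrile oxide.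

What differs between the members sits directly on a reacting atom: the varied group is attached to C1, the carbon that takes up the new bond to C2, and C7 with its methyl group is the same in every alkyne. The atom that joins the group to C1 sorts the members as drawn. In `C[C:7]#[C:1]SC` and `C[C:7]#[C:1]OC` that atom is sulfur or oxygen, and it carries a methyl group. In `C[C:7]#[C:1]Br` the group is a single bromine atom. In `C[C:7]#[C:1]CO` a carbon is attached to C1, and this carbon bears the hydroxyl oxygen. The ring, the new bonds and the atoms that take them up are common to all four. Two questions are open. How high is the barrier to closing the ring in each member, and which other quantity changes from member to member along with it?

For the energies, energies are given in electronic energy at ωB97M-V/def2-TZVP//B3LYP-D3(BJ)/def2-SVP in the gas phase, unless something else is named, and a barrier is counted from the complex of the two partners. The two groups joined through a chalcogen atom come as one pair: the barrier in electronic energy above the complex of the two partners at ωB97M-V/def2-TZVP//B3LYP-D3(BJ)/def2-SVP in the gas phase for the methylthio member, 19.9 kcal/mol, is lower than that for the methoxy member, 21.0 kcal/mol. The other two alkynes form a second pair, and here the barrier in electronic energy above the complex of the two partners at ωB97M-V/def2-TZVP//B3LYP-D3(BJ)/def2-SVP in the gas phase for the bromo member, 20.8 kcal/mol, and that for the hydroxymethyl member, 20.1 kcal/mol, are about the same. For the whole series the calculation has a range of 1.1 kcal/mol between the lowest and the highest value of the barrier in electronic energy above the complex of the two partners at ωB97M-V/def2-TZVP//B3LYP-D3(BJ)/def2-SVP in the gas phase in the series. Beside it stands a range of 0.7 kcal/mol between the lowest and the highest value of the barrier in electronic energy above the complex of the two partners at B3LYP-D3(BJ)/def2-SVP in the gas phase in the series.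

The reaction energy is the first quantity to set next to these barriers. For the ring closure from end to end, in rising order of the reaction energy in electronic energy between the minima at the two ends of the path at ωB97M-V/def2-TZVP//B3LYP-D3(BJ)/def2-SVP in the gas phase: the bromo member, -82.1 kcal/mol, and the methoxy member, -81.7 kcal/mol, about the same; the methylthio member, -79.1 kcal/mol, and the hydroxymethyl member, -78.8 kcal/mol, about the same.

How far have the two new bonds come at the saddle point? For this question and the charges, by bond order is meant the Wiberg bond order in the IAO basis, by charge the IAO charge, at B3LYP-D3(BJ)/def2-SVP. The transition state is early in all four members. In the sulfur compound, C2-C1 stands at 20% of its change in bond order at the transition state of the methylthio member, and O5-C7 stands at 18% of its change in bond order. Put as a verdict on that pair, at the transition state of the methylthio member, C2-C1 and O5-C7 are about equally far along. The bromine compound comes next: C2-C1 stands at 20% of its change in bond order at the transition state of the bromo member, and O5-C7 stands at 17% of its change in bond order. For that pair of bonds, C2-C1 and O5-C7 are about equally far along at the transition state of the bromo member. The oxygen compound has its own pair of values: C2-C1 stands at 21% of its change in bond order at the transition state of the methoxy member, and O5-C7 stands at 16% of its change in bond order. The remaining alkyne has the same two bonds to report: C2-C1 stands at 21% of its change in bond order at the transition state of the hydroxymethyl member, and O5-C7 stands at 17% of its change in bond order.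

Now the distances between the atoms that are joining. In rising order of the length of C2-C1 at the transition state: the methoxy member, 2.23 Å, and the hydroxymethyl member, 2.24 Å, about the same; the bromo member, 2.28 Å, and the methylthio member, 2.28 Å, about the same. The contact between oxygen and carbon has its own values, with O5-C7 measuring 2.28 Å at the transition state of the methylthio member and O5-C7 measuring 2.38 Å at the transition state of the methoxy member. The other two alkynes give O5-C7 measuring 2.31 Å at the transition state of the bromo member and O5-C7 measuring 2.32 Å at the transition state of the hydroxymethyl member.

The remaining quantity is the charge on the two alkyne carbons, taken at the carbon that bears the varied group and then at its neighbour. In rising order of the charge on C1 at the transition state: the methylthio member, -0.27 e; the bromo member, -0.24 e; the hydroxymethyl member, -0.13 e; the methoxy member, 0.08 e. At the neighbouring carbon the calculation places C7 with a charge of -0.01 e at the transition state of the methylthio member and C7 with a charge of -0.08 e at the transition state of the methoxy member. The same atom in the other two alkynes appears as C7 with a charge of 0.02 e at the transition state of the bromo member and C7 with a charge of 0.01 e at the transition state of the hydroxymethyl member.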